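Study notes, azide plus terminal alkyne, two ways to close the ring. Start from the drawing. The azide `O=[N+]([O-])c1ccc([N:6]=[N+:1]=[N-:5])cc1` carries a para-nitrophenyl ring on N6, N1 is the middle nitrogen of the chain, and N5 is its open terminal end with no group on it. The alkyne `FC(F)(F)C[C:4]#[CH:3]` has a hydrogen on C3, while C4 carries the trifluoroethyl group, a methylene joined to a trifluoromethyl group. C3-C4 is the triple bond as drawn. Each reactant therefore has a substituted end and an open end: N6 and C4 are the substituted ones, N5 and C3 the open ones.

The fork is a matter of pairing. One option is the substituted carbon at terminal nitrogen path, `O=[N+]([O-])c1ccc([N:6]=[N+:1]=[N-:5])cc1.FC(F)(F)C[C:4]#[CH:3]>>O=[N+]([O-])c1ccc(-[n:6]2[n:1][n:5][c:4](CC(F)(F)F)[cH:3]2)cc1`: N6-C3 and N5-C4 form, and the product is `O=[N+]([O-])c1ccc(-n2cc(CC(F)(F)F)nn2)cc1`. The other option is the substituted carbon at substituted nitrogen path, `O=[N+]([O-])c1ccc([N:6]=[N+:1]=[N-:5])cc1.FC(F)(F)C[C:4]#[CH:3]>>O=[N+]([O-])c1ccc(-[n:6]2[n:1][n:5][cH:3][c:4]2CC(F)(F)F)cc1`: N6-C4 and N5-C3 form, and the product is `O=[N+]([O-])c1ccc(-n2nncc2CC(F)(F)F)cc1`. Each product has a five-membered ring of three nitrogens and two carbons. In the product of the terminal nitrogen path, the ring carbon next to the aryl-bearing nitrogen has a hydrogen. In the other product, the aryl ring and the trifluoroethyl group stand on neighbouring ring atoms.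

The forecaster reasoned that the nitrophenyl group would make the azide electron-poor. It expected the strongest orbital interaction to be between the empty orbital of the azide and the filled orbital of the alkyne. The forecaster mistakenly thought that the empty orbital would be concentrated on N6, though in an azide it is larger on the terminal nitrogen, N5; the forecaster also thought that the filled orbital would have its larger lobe on C3. From those assumptions, it reasoned that the best overlap would pair N6 with C3. The trifluoroethyl group was thought to be too weakly withdrawing through its saturated carbon to reverse this. The forecaster argued that the aryl ring and the trifluoroethyl group would get in each other's way on neighbouring ring atoms, and that the other pairing would keep them apart. The forecaster expected that the substituted carbon at terminal nitrogen path would have the lower barrier.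

What follows is electronic energy at ωB97M-V/def2-TZVP on geometries from B3LYP-D3(BJ)/def2-SVP in the gas phase, with each barrier counted from the separated molecules, wherever nothing else is named. The blind forecast that the substituted carbon at terminal nitrogen path would have the lower barrier does not hold: the barrier in electronic energy above the separated molecules at ωB97M-V/def2-TZVP//B3LYP-D3(BJ)/def2-SVP in the gas phase on the substituted carbon at terminal nitrogen path, 19.5 kcal/mol, and that on the substituted carbon at substituted nitrogen path, 20.4 kcal/mol, are about the same.

Next, the forming bonds, path by path. Bond orders are Wiberg bond orders in the IAO basis and charges are IAO charges, at B3LYP-D3(BJ)/def2-SVP. N6-C3 has covered 21% of the way to its product bond order at the transition state of the substituted carbon at terminal nitrogen path, and N5-C4 has covered 23% of the way to its product bond order. At the transition state of the substituted carbon at terminal nitrogen path, N5-C4 and N6-C3 are about equally far along. Now the two bonds of the other pairing. N6-C4 has covered 20% of the way to its product bond order at the transition state of the substituted carbon at substituted nitrogen path, and N5-C3 has covered 26% of the way to its product bond order. Placing both saddle points on their paths: the transition state is early in both paths.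

Now the two paths side by side. The barrier in electronic energy above the separated molecules at ωB97M-V/def2-TZVP//B3LYP-D3(BJ)/def2-SVP in the gas phase of the substituted carbon at substituted nitrogen path and that of the substituted carbon at terminal nitrogen path lie 0.9 kcal/mol apart, which counts as about the same. The substituted carbon at terminal nitrogen path and the substituted carbon at substituted nitrogen path lie too close to name a winner.

Then the charges, atom by atom, starting at the open end of the azide. The charge on N5 at the transition state of the substituted carbon at terminal nitrogen path, -0.13 e, and that at the transition state of the substituted carbon at substituted nitrogen path, -0.12 e, are about the same. At the aryl end of the azide, the calculation has N6 with a charge of -0.17 e at the transition state of the substituted carbon at terminal nitrogen path and N6 with a charge of -0.19 e at the transition state of the substituted carbon at substituted nitrogen path. For the alkyne carbons, the optimised structure of one saddle point has C3 with a charge of -0.16 e at the transition state of the substituted carbon at terminal nitrogen path and C4 with a charge of -0.03 e. Their counterparts are C3 with a charge of -0.19 e at the transition state of the substituted carbon at substituted nitrogen path and C4 with a charge of 0.00 e.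

On to the two products. The reaction energy in electronic energy between the separate, relaxed molecules of the two sides at ωB97M-V/def2-TZVP//B3LYP-D3(BJ)/def2-SVP in the gas phase on the substituted carbon at terminal nitrogen path, -72.3 kcal/mol, is lower than that on the substituted carbon at substituted nitrogen path, -69.8 kcal/mol. To close, the two barriers once more: the barrier in electronic energy above the separated molecules at B3LYP-D3(BJ)/def2-SVP in the gas phase on the substituted carbon at terminal nitrogen path, 13.5 kcal/mol, and that on the substituted carbon at substituted nitrogen path, 13.7 kcal/mol, are about the same.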